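Which bonds have to be made and which broken, by atom label, in `[CH2:4]=[N+:3]=[N-:8].C/[N:6]=[CH:5]/CC(F)(F)F>>C[N:6]1[N:8]=[N:3][CH2:4][C@@H:5]1CC(F)(F)F`? As drawn, from left to right, this step is a 1,3-dipolar cycloaddition of a diazo compound to an imine. On the left stands diazomethane, `[CH2:4]=[N+:3]=[N-:8]`: a methylene carbon C4 doubly bonded to the central nitrogen N3, which carries the formal plus charge, and N3 doubly bonded to the terminal nitrogen N8, which carries the formal minus charge. Its partner, `C/[N:6]=[CH:5]/CC(F)(F)F`, is an imine with a C5-N6 double bond. N6 carries a methyl group. C5 carries one hydrogen and a methylene group that ends in a trifluoromethyl group. On the right stands one neutral molecule, `C[N:6]1[N:8]=[N:3][CH2:4][C@@H:5]1CC(F)(F)F`, a ring of five atoms in the order N6, N8, N3, C4, C5. Two bonds form: C4-C5 joins the diazo carbon to the imine carbon, and N8-N6 joins the terminal nitrogen to the imine nitrogen. C4-N3 drops to a single bond, and C5-N6 drops to a single bond. No atom leaves either molecule. The double bond of the ring lies between N3 and N8, the formal charges are gone, and C5 is now a stereocentre, drawn with one defined configuration. By reaction energy is meant the difference between the separate, relaxed molecules of the two sides; both levels are run on one set of geometries, from B3LYP-D3(BJ)/def2-SVP; the comparison is of electronic energies in the gas phase. At M06-2X/def2-TZVP this step's reaction energy is -25.7 kcal/mol; at ωB97M-V/def2-TZVP it is -28.6 kcal/mol: the reaction energy shifts by -2.9 kcal/mol. Among the 68 steps counted for this class, the shift has a median of -3.7 kcal/mol, eight of ten from -4.2 kcal/mol to -2.9 kcal/mol; this step is among those counted and lies at the upper end of that span. On a further step of the class, the class's rule gives its reaction energy at ωB97M-V/def2-TZVP as the one at M06-2X/def2-TZVP less 3.7 kcal/mol; the margin is 0.8 kcal/mol (how far the span above reaches from its median); such a margin covers the move from one level to the other and says nothing of the error left at the second. Applied to this step, the rule turns -25.7 kcal/mol into -29.4 kcal/mol (less 3.7 kcal/mol); the value computed at ωB97M-V/def2-TZVP is -28.6 kcal/mol, a gap of 0.8 kcal/mol, inside the margin.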